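`CC[N:3]=[N+:6]=[N-:9].c1coc([C:7]#[CH:8])n1`

Which groups sit on the reacting atoms? The azide is a chain of three nitrogens, N3, N6 and N9, with an ethyl group on N3 and nothing further on N9. The alkyne carries an oxazole ring on C7, joined through the ring carbon that lies between the ring oxygen and the ring nitrogen, and C8 is the terminal carbon, bearing one hydrogen. The step as drawn is `CC[N:3]=[N+:6]=[N-:9].c1coc([C:7]#[CH:8])n1>>CC[n:3]1[n:6][n:9][c:7](-c2ncco2)[cH:8]1`.

The step drawn here, read from left to right, is a 1,3-dipolar cycloaddition of an azide to an alkyne.

Which atoms become joined? Two bonds form: N3-C8, from the ethyl-bearing nitrogen to the terminal carbon, and N9-C7, from the other end of the azide to the carbon with the oxazole ring.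

What does the product look like? In `CC[n:3]1[cH:8][c:7](-c2ncco2)[n:9][n:6]1` a five-membered ring runs N3, N6, N9, C7, C8, with three nitrogens and two carbons, and C8 stands between N3 and C7. The plus charge on N6 and the minus charge on N9 are absent from the drawn product. C8-C7 is a triple bond in the alkyne and a ring bond in the product; N3-N6 and N6-N9, double in the azide, are ring bonds there too.

Nothing was optimised in a solvent model: the gas-phase geometries are kept, and the energy in such a model is computed on them as they are; as its zero a barrier has the separated molecules; the barriers told here are electronic energies, all at B3LYP-D3(BJ)/def2-SVP.

For this step the calculation gives a barrier of 13.8 kcal/mol in a conductor-like polarizable continuum model of acetonitrile and of 12.6 kcal/mol in the SMD (solvation model based on density) continuum model of acetonitrile, and the shift is -1.2 kcal/mol.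

Taking the 465 counted steps of the class together, the shifts centre on a median of -1.1 kcal/mol, with eight of ten inside -1.3 kcal/mol to -0.8 kcal/mol; this step, itself counted, lies within that span.

Where a further step of this class comes in, the barrier in the SMD model of acetonitrile is estimated as the one in the conductor-like model of acetonitrile less 1.1 kcal/mol; that estimate has a margin of 0.3 kcal/mol, the farthest that the span runs from its median; the margin tells how well the one model's barrier can stand in for the other's, nothing on either model's accuracy.

Taking this step as the case, 13.8 kcal/mol less 1.1 kcal/mol is 12.7 kcal/mol, while the SMD model of acetonitrile gives 12.6 kcal/mol; the two lie 0.1 kcal/mol apart, inside the margin; without the 1.1 kcal/mol of the rule the gap is 1.2 kcal/mol.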